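`[Pd:2]([Cl:1])([C@H:3]([CH2:6]c1c2N[C@@H](CC(=O)c2cc(Br)c1)c1ccc(cc1)F)C(=O)OC)<-[C:4]1N(c2c(C)cc(C)cc2C)CCN1c1c(C)cc(cc1C)C>>[PdH:2]<-1(<-[CH:6](c2cc(Br)cc3c2N[C@H](c2ccc(cc2)F)CC3=O)=[CH:3]1C(=O)OC)(<-[C:4]1N(CCN1c1c(cc(cc1C)C)C)c1c(C)cc(cc1C)C)[Cl:1]`

Arrows in the drawing mark atoms through which ligands lend electrons to the metal, and neighbouring carbons with arrows are held side-on as one unit. Start at the far end with the para-fluorophenyl ring. It hangs on a ring carbon that bears a hydrogen and is bonded to the amine nitrogen, and that ring runs on through a methylene group and a ketone back into a benzene ring carrying bromine. This benzene ring joins C6 at the carbon beside the one bearing the amine nitrogen, and C6 carries H6 and is bonded to C3. C3 carries a methyl ester and is bonded to Pd2, the end of the walk. At the start Pd2 carries a dimesityl imidazolidinylidene carbene and chloride. The step is a beta-hydride elimination at palladium. As drawn, Pd2-H6 forms, and C6-H6 breaks; C6 joins Pd2 as part of the bound alkene. This is a single step of the cycle, from a complex taken as already formed. The drawing leaves it out, but at the start H6 and C6 are already held by Pd2, an agostic contact. OrbMol v2 (a neural network potential) produced the geometries and energies.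

The forecaster saw the drawing, the kind of step and a note on the starting form, and no number. It judged the start an already primed complex: no ligand had to leave, no rotation about C3-C6 was needed, and H6 only had to slide from C6 onto Pd2 while C3-C6 took on double-bond character. It thought the incoming hydride well placed opposite the weakly donating chloride, far better off there than opposite the carbene, and it reckoned that the mesityl groups would favour the compact side-on shape and add little burden. The ester on C3 seemed to it a mild brake, tightening Pd2-C3, yet also a gain, as it gave an acceptor alkene that held the metal well. The aryl group on C6 appeared to help that carbon release its hydrogen, while the amine-bearing ring added some bulk without interfering directly. From this it looked for a small barrier, the contact costing little to convert, and for a saddle point somewhat late in the hydrogen transfer, with Pd2-H6 almost a full hydride bond and C6-H6 stretched well beyond its starting length.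

The calculation located the reactant form, the transition state and the product form of this step. OrbMol v2 aims to copy ωB97M-V/def2-TZVPD, and a small network trained at that level on similar steps corrected the electronic energies. Zero-point energy is left out of the electronic energies, while a hydrogen moves in this step. Energies are gas-phase electronic energy, counted from the starting minimum. The step passes over a saddle point 2.1 kcal/mol above the start. The path was traced from a single starting conformer. The end lies at -0.2 kcal/mol against the start, which counts as level. In one direction, forward or back, the barrier is near the error of the method. On the barrier the forecaster named 5.0 kcal/mol, which is 2.9 kcal/mol too high.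

The moving hydrogen comes next. In the reactant form C6-H6 is 1.25 Å, at the saddle point 1.67 Å. For C6-H6 at the saddle point the guess stood at 1.45 Å, 0.22 Å too short. At the transition state Pd2-H6 is 1.55 Å, in the product form 1.53 Å. The guess for Pd2-H6 at the saddle, 1.60 Å, proved 0.05 Å too long.

The frame around the metal follows. Pd2-C6 is 2.27 Å in the reactant form and 2.25 Å in the transition state. In the reactant form Pd2-C3 is 2.06 Å, at the transition state 2.14 Å, in the product form 2.25 Å. C3-C6 measures 1.41 Å in the transition structure, against 1.47 Å in the reactant form and 1.37 Å in the product form. Pd2-C4 moves from 2.05 Å in the reactant form to 2.02 Å at the saddle point and to 1.98 Å in the product form. Pd2-Cl1 passes from 2.33 Å through 2.38 Å in the transition state to 2.41 Å. The bound alkene ends with its two groups on opposite sides of the double bond. On Pd2, C3 lies opposite C4 at the start and the former H6 opposite Cl1 at the end; forms with the ligands rearranged were not computed.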